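The bonds that have to be made and broken are named by their atom labels in the reaction as drawn: `O=C(C(F)(F)F)[C:1]#[N+:9][S-:7].C[C:8](c1c(F)c(F)c(F)c(F)c1F)=[O:3]>>C[C@@:8]1(c2c(F)c(F)c(F)c(F)c2F)[C:1](C(=O)C(F)(F)F)=[N:9][S:7][O:3]1`. The step drawn here, read from left to right, is a 1,3-dipolar cycloaddition of a nitrile sulfide to a carbonyl group. This way round is one of two ways in which these two partners could add; calculation alone does not settle which way such partners take in an experiment.

Two bonds form, C1-C8 and S7-O3, and no bond breaks outright in the drawing. The nitrile sulfide is a chain of three atoms, C1, N9 and S7. C1 carries a trifluoroacetyl group as its one substituent: the carbonyl carbon of that group is bonded to C1, and three fluorines stand on the carbon beyond it. A bond drawn triple joins C1 to N9. N9 bears a formal plus charge, and S7, at the end of the chain, bears a formal minus charge and has N9 as its one neighbour. The other partner is a ketone, with C8 as its carbonyl carbon and O3 as its carbonyl oxygen. C8 carries a methyl group and a pentafluorophenyl ring, in which every ring carbon apart from the one bonded to C8 holds a fluorine. In the product, C1-N9 is drawn as a double bond, and C8-O3 drops to a single bond. The drawing of the product has no formal charges. C8, C1, N9, S7 and O3 make up a five-membered ring. C8 has four different substituents, namely the methyl group, the pentafluorophenyl ring, C1 and O3, and it is drawn with one defined configuration.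

The level is B3LYP-D3(BJ)/def2-SVP throughout, and the kind of energy is electronic; the structures are the gas-phase ones throughout, and a solvent model is laid on them in single-point calculations; the zero of every barrier is the separated molecules. For this step a barrier of 12.0 kcal/mol in the gas phase stands beside one of 13.3 kcal/mol in a conductor-like polarizable continuum model of toluene: a change of +1.3 kcal/mol. With 52 steps of this class counted, a median shift of +1.9 kcal/mol is found, and a span of +1.2 kcal/mol to +2.7 kcal/mol for eight of ten; this step does not belong to those counted and lies within that span; such counts kept out most steps for which a remark of their own is given, as one is above. For a further step that belongs to this class, to get the barrier in the conductor-like model of toluene, add 1.9 kcal/mol to the one in the gas phase; the margin that goes with the estimate is 0.8 kcal/mol, the farthest that the span runs from its median; the margin is on the shift alone, not on how true the continuum model is. On the present step 12.0 kcal/mol plus 1.9 kcal/mol comes out at 13.9 kcal/mol, beside 13.3 kcal/mol computed in the conductor-like model of toluene; the gap, 0.6 kcal/mol, lies inside the margin; without the 1.9 kcal/mol of the rule the gap is 1.3 kcal/mol.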